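Bonds to make and break, in `C[C:9]([CH3:3])=[C:10](C)[CH-:6][N+:2]#[C:5]c1ccoc1>>C[C:9](=[CH2:3])/[C:10](C)=[CH:6]\[N:2]=[CH:5]\c1ccoc1`: H3-C5 forms, H3-C3 breaks. The step drawn here, read from left to right, is a [1,6] shift of hydrogen from a methyl group, cis to the dipole on the far carbon of the vinyl group, to the nitrile carbon of a C-vinyl nitrile ylide, giving a 2-azatriene.

Reactant, for my own reference: C3 is a methyl carbon on C9, and H3 is one of its three hydrogens. C9 also carries a second methyl group and is double-bonded to C10. C10 has a methyl group of its own and a single bond to C6. C6 has one hydrogen and the formal negative charge, and it is bonded to N2, which has the formal positive charge. N2 is triple-bonded to C5, and C5 carries a furan ring, attached through a ring carbon that has no bond to the ring oxygen.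

Product: H3 passes from C3 to C5, leaving C3 as a methylene end. C3-C9 rises to a double bond, C9-C10 drops to a single bond, and C10-C6 rises to a double bond. N2 and C5 now share a double bond, C5 holds the former H3 beside the furan ring, and the product carries no formal charge.

All barriers rest on electronic energies from B3LYP-D3(BJ)/def2-SVP; every barrier is taken from the reactant at its lowest located minimum; the geometries are those optimised in the gas phase, and a solvent model enters by single-point energies on them. From a conductor-like polarizable continuum model of acetonitrile to the SMD (solvation model based on density) continuum model of acetonitrile this step's barrier goes from 12.7 kcal/mol to 13.4 kcal/mol: the change of model shifts the barrier by +0.7 kcal/mol. Taking the 166 counted steps of the class together, the same change of model shifts the barrier by +0.6 kcal/mol in the median, and by +0.5 kcal/mol to +0.8 kcal/mol in eight of ten; this step, itself counted, lies within that span. For a further step that belongs to this class, to get the barrier in the SMD model of acetonitrile, add 0.6 kcal/mol to the one in the conductor-like model of acetonitrile; the margin that goes with the estimate is 0.2 kcal/mol, the span's greatest distance from the median; the margin takes up the spread of the shift: how near a continuum model comes to a real solvent is another matter. For the step at hand, 12.7 kcal/mol plus 0.6 kcal/mol gives 13.3 kcal/mol, beside 13.4 kcal/mol computed in the SMD model of acetonitrile; the gap, 0.1 kcal/mol, lies inside the margin; had nothing been added, 0.7 kcal/mol would lie between the two.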